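`C[C:8](=[O:10])[CH:2]=[C:7]=[O:5].FC(F)(F)[C:4]#[CH:3]>>C[c:8]1[o:10][c:4](C(F)(F)F)[cH:3][c:7](=[O:5])[cH:2]1`

`C[C:8](=[O:10])[CH:2]=[C:7]=[O:5].CCO[C:4]#[CH:3]>>CCO[c:4]1[o:10][c:8](C)[cH:2][c:7](=[O:5])[cH:3]1`

Read from left to right, both reactions drawn here are of one class: each is a [4+2] cycloaddition of an alpha-oxoketene with an alkyne to a 4H-pyran-4-one.

One group is changed between the two drawings: the trifluoromethyl member has a trifluoromethyl group on C4 of the alkyne, and the ethoxy member has an ethoxy group, bonded through its oxygen, on that same atom. The other partner is the same molecule in both members. It is an open chain: a methyl group on C8, C8 double-bonded to O10, C8 singly bonded to C2, C2 double-bonded to C7, and C7 double-bonded to O5. The alkyne is terminal, with a hydrogen on C3 and a triple bond between C4 and C3. In both members two bonds form, O10-C4 and C7-C3, and no bond breaks as drawn. The chain atoms O10, C8, C2 and C7 and the two alkyne carbons close a six-membered ring. O10-C8 drops to a single bond, C2-C7 drops to a single bond, C8-C2 rises to a double bond, and C4-C3 is drawn double in the ring. The changed group stands directly on a reacting atom: C4 gains the new bond to O10. Each product carries the methyl group on C8 and the changed group on C4, the two ring carbons flanking O10, with O5 on C7.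

The energies at both levels rest on the geometries optimised at B3LYP-D3(BJ)/def2-SVP; both members' barriers are counted from the separated molecules; the barriers are given in electronic energy, in the gas phase; which barrier is the lower is said only for gaps over 1.0 kcal/mol.

The barriers at B3LYP/def2-SVP are 20.3 kcal/mol for the trifluoromethyl member and 8.3 kcal/mol for the ethoxy member; the ethoxy member's is the lower by 12.0 kcal/mol.

At B3LYP-D3(BJ)/def2-SVP the barrier is 14.7 kcal/mol for the trifluoromethyl member and 2.4 kcal/mol for the ethoxy member: the ethoxy member has the lower barrier, by 12.3 kcal/mol.

The change from B3LYP/def2-SVP to B3LYP-D3(BJ)/def2-SVP moves the trifluoromethyl member's barrier by -5.6 kcal/mol and the ethoxy member's by -5.9 kcal/mol; the gap between the two, counted as the ethoxy member's barrier less the trifluoromethyl member's, changes from -12.0 kcal/mol to -12.3 kcal/mol, by 0.3 kcal/mol.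

Over 299 counted pairs, made of 216 reactions of this class, a barrier's move has a median size of 5.7 kcal/mol, a gap's move one of 0.3 kcal/mol, and eight of ten gaps move by no more than 0.6 kcal/mol; among the 177 pairs with a called gap at B3LYP/def2-SVP the order is the same at B3LYP-D3(BJ)/def2-SVP for 172, the other way round for none and too close to call for 5; this pair is among those counted.

With a further pair of the class in view, the gap at B3LYP/def2-SVP stands for the gap at B3LYP-D3(BJ)/def2-SVP, give or take 0.6 kcal/mol in eight cases of ten; the barriers themselves move at least twice as far: 5.7 kcal/mol in the median against 0.3 kcal/mol; how true either level is lies outside these numbers.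

The gap of this pair moves by 0.3 kcal/mol, which lies within the 0.6 kcal/mol that covers eight cases of ten; and the order stands: the lower barrier is the ethoxy member's at B3LYP/def2-SVP and at B3LYP-D3(BJ)/def2-SVP.

How often such an estimate holds was counted on some computed cases of the class; for further cases it may hold less often.

B3LYP-D3(BJ)/def2-SVP puts the barriers too low: on the same geometries ωB97M-V/def2-TZVP gives 22.7 kcal/mol for the trifluoromethyl member and 9.3 kcal/mol for the ethoxy member.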